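Study note on `CO[C:7]1=[CH:6][CH:1]=[CH:2]C1.C[CH:5]=[O:8]>>CO[C@@:7]12C[C@@H:2]([CH:1]=[CH:6]1)[C@@H:5](C)[O:8]2`: a methoxy group sits on C7, one end of the diene, a ring methylene lies next to both C7 and C2, and C5, the carbonyl carbon, carries a methyl group and one hydrogen. As drawn, from left to right, this step is a hetero-Diels-Alder reaction of a diene with a heterodienophile. The left side has two molecules. One is a methoxy-substituted cyclopentadiene, a five-membered carbon ring whose double bonds are C6-C7 and C2-C1, joined through C1-C6. The other is acetaldehyde, with C5-O8 as its carbonyl double bond. The right side has one molecule, a bridged bicycle. Two bonds form: C2-C5 and C7-O8. On the list of what is gone, no atom pair comes apart; what is lost is double-bond status. C5-O8 drops to a single bond, and C6-C7 and C2-C1 each drop to a single bond. C1-C6 rises to a double bond. In the product, C7 and C2 are the bridgeheads, linked through three bridges: the methylene, the pair C6 and C1, and the pair O8 and C5. C7 now bears two oxygens and no hydrogen, while C2 bears one hydrogen and is bonded to C5. As drawn, C7, C2 and C5 are all stereocentres. The energies are electronic, in the gas phase; the geometries come from B3LYP-D3(BJ)/def2-SVP and stay the same at both levels; reaction energies are differences between the separate, relaxed molecules of the two sides. For this step the calculation gives a reaction energy of -10.2 kcal/mol at B3LYP-D3(BJ)/def2-SVP and of -3.9 kcal/mol at B3LYP-D3(BJ)/def2-TZVP, a shift of +6.3 kcal/mol. Within the class, over 648 counted steps, the shift has a median of +6.6 kcal/mol, eight of ten from +4.2 kcal/mol to +7.8 kcal/mol; this step is among those counted and lies inside that span. For a further step in this class, the estimate of the reaction energy at B3LYP-D3(BJ)/def2-TZVP is the value at B3LYP-D3(BJ)/def2-SVP plus 6.6 kcal/mol, give or take 2.4 kcal/mol, as far as that span reaches from the median; such a margin covers the move from one level to the other and says nothing of the error left at the second. For this step the rule yields -10.2 kcal/mol plus 6.6 kcal/mol, that is -3.6 kcal/mol; at B3LYP-D3(BJ)/def2-TZVP the calculation gives -3.9 kcal/mol; 0.3 kcal/mol apart, inside the margin. B3LYP-D3(BJ)/def2-TZVP puts this step's reaction energy too high: on the same geometries ωB97M-V/def2-TZVP gives -13.4 kcal/mol.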